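Let us put on the board what the forecaster could see, and what not. It had the two drawn structures, the list of changing bonds, and the name of the method; it had no number from the calculation. The reactant is `C1=N[C@H]2C[C@H]2CO1`, a six-membered ring fused to a cyclopropane, and the product is `C1=[O+][CH-][C@@H]2C[C@@H]2N1`. With labels, the whole step is `C1[C@@H]2[C@H]1[N:7]=[CH:8]O[CH2:4]2>>C1[C@@H]2[C@H]1[NH:7][CH:8]=[O+][CH-:4]2`.

We read the drawing together. C4 carries H4 and is bonded to the ring oxygen and to a cyclopropane carbon. N7 is doubly bonded to C8, and C8 is bonded to the same oxygen. In the step C4-H4 breaks and N7-H4 forms. C8-N7 drops to a single bond as drawn, and the bond from C8 to the oxygen rises to a double bond. The product is written with a positive formal charge on the oxygen and a negative one on C4. The reacting atoms close a ring of five atoms at the transition state.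

Now the forecaster's reasoning. The forecaster reasoned that the charge-separated product should lie high above the neutral starting ring. It thought that the negative carbon would get only weak support from the neighbouring oxonium centre and from the small ring. The forecaster judged that H4 would sit on a carbon with no acidifying group, and that N7 would be only a moderately basic acceptor. It reasoned that H4 would have to cross the ring on a bent course. From all this it expected a very costly climb. The forecaster argued that the transition state should look like the product, so it expected C4-H4 to be stretched a good deal and N7-H4 to be close to made.

Then we turn to the calculation, geometry to begin with. At the start it gives C4-H4 at 1.10 Å at the reactant end of the path. At the saddle point we find 1.23 Å for N7-H4 and 1.66 Å for C4-H4 at the transition state. When the transfer is over the calculation gives N7-H4 at 1.02 Å at the product end of the path. As for the course of the path, the path runs in one stage.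

How far have the bonds changed at the top? A word on definitions: charges are IAO charges and bond orders are Wiberg bond orders in the IAO basis, at B3LYP-D3(BJ)/def2-SVP. The calculation gives N7-H4 with a bond order of 0.56 at the transition state and C4-H4 with a bond order of 0.36. Beside them stands C8-N7 with a bond order of 1.33. In terms of progress, on average the two forming and breaking bonds stand at 63% of their change in bond order. For the charge on the carbon the calculation gives C4 with a charge of -0.04 e at the reactant end of the path, and then C4 with a charge of -0.17 e at the transition state.

Now we need energies, and a convention for them: the level is ωB97M-V/def2-TZVP//B3LYP-D3(BJ)/def2-SVP in the gas phase and the energies are given in electronic energy, unless something else is named; a barrier is counted from the minimum at the reactant end of the path. The calculation gives a barrier of 74.9 kcal/mol in electronic energy above the minimum at the reactant end of the path at ωB97M-V/def2-TZVP//B3LYP-D3(BJ)/def2-SVP in the gas phase. For the step as a whole it gives a reaction energy of 59.1 kcal/mol in electronic energy between the minima at the two ends of the path at ωB97M-V/def2-TZVP//B3LYP-D3(BJ)/def2-SVP in the gas phase. How do the functionals compare? We see that on this one geometry the barrier in electronic energy above the minimum at the reactant end of the path in the gas phase comes to 73.6 kcal/mol at B3LYP-D3(BJ)/def2-SVP, 76.5 kcal/mol at M06-2X/def2-TZVP and 74.9 kcal/mol at ωB97M-V/def2-TZVP.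

We go through the guesses one by one. On the look of the transition state: the blind forecast that the transition state would be late holds: this is a late transition state. On the new bond to nitrogen: the blind forecast of 1.26 Å for N7-H4 at the transition state came out 0.03 Å too long, which counts as a hit. On the bond to carbon: the forecast of 1.50 Å for C4-H4 came out 0.16 Å too short. On the height of the climb: the blind forecast of 63.0 kcal/mol for the barrier in electronic energy above the minimum at the reactant end of the path at ωB97M-V/def2-TZVP//B3LYP-D3(BJ)/def2-SVP in the gas phase came out 11.9 kcal/mol too low.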